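The drawing `C[c:8]1[n:6][n:4][n:5](-c2cccc(-c3ccccc3F)c2)[n:7]1>>C[C:8]#[N+:7][N-:5]c1cccc(-c2ccccc2F)c1.[N:6]#[N:4]` puts a methyl group on C8 and an aryl group on N5, and these are the two substituents on the ring. The step drawn here, read from left to right, is a loss of dinitrogen from a 2,5-disubstituted tetrazole to a nitrile imine.

The reactant `C[c:8]1[n:6][n:4][n:5](-c2cccc(-c3ccccc3F)c2)[n:7]1` is a five-membered ring of one carbon and four nitrogens, running C8, N6, N4, N5, N7 and closing from N7 back to C8. N6 and N7 are the two ring neighbours of C8, and neither carries a substituent. N4 stands between N6 and N5, also bare. The aryl group on N5 is a phenyl ring joined to N5 through one of its carbons. At the meta position of that phenyl ring stands a second phenyl ring, and this one has a fluorine ortho to the bond linking the two aryl rings. The step touches none of the bonds inside this biaryl unit.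

Two ring bonds break: C8-N6 and N5-N4. The ring is gone, and two fragments remain. N4 and N6 make up `N#N`, dinitrogen, with a triple bond drawn between them. The other fragment is the open chain `C[C:8]#[N+:7][N-:5]c1cccc(-c2ccccc2F)c1`: C8 keeps its methyl group and now has a triple bond to N7, which carries a formal positive charge, and N5 carries a formal negative charge, stays bonded to N7 and keeps the aryl group.

Barriers from the minimum at the reactant end of the path, in electronic energy, in the gas phase, on geometries optimised at B3LYP-D3(BJ)/def2-SVP. This step's barrier is 45.6 kcal/mol at M06-2X/def2-TZVP and 46.9 kcal/mol at ωB97M-V/def2-TZVP: it moves by +1.3 kcal/mol. In its class, 40 steps computed alike, the same change comes to +1.3 kcal/mol in the median and to between +0.4 kcal/mol and +1.5 kcal/mol in eight of ten: this step lies inside that span. Add the class's median to a barrier at M06-2X/def2-TZVP: in eight of ten or more of these steps the sum lay within 0.9 kcal/mol of the barrier at ωB97M-V/def2-TZVP; on a next step of the class allow for as much. On this step itself 45.6 kcal/mol with the median added gives 46.9 kcal/mol, 0.0 kcal/mol from the 46.9 kcal/mol at ωB97M-V/def2-TZVP: within that allowance.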